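Bonds to make and break, named by atom label, in `C[CH2:3][CH:4](O)[C:2](C)(C)[O:9]O>>C[CH2:3][C:2](C)(C)[CH:4](O)[O:9]O`. A carbon-carbon bond forms, a carbon-oxygen bond forms, a carbon-carbon bond breaks and a carbon-oxygen bond breaks: this step and the other members of its class, steps that start from one molecule, taken from two public data sets and computed anew, share this pattern of bonds. The sorting looks at the changing bonds and at which of them share an atom, at nothing beyond in the molecule; the members hold up to 10 non-hydrogen atoms.

Here C2-C3 and C4-O9 form, while C4-C3 and C2-O9 break. The reactant is an open chain of six carbons with no formal charge on any atom, and two of its reacting carbons, C2 and C4, are bonded to each other. C4 is the alcohol carbon: it bears a hydroxyl group and one hydrogen, and C3 is attached to it. C3 is the methylene carbon of an ethyl group, with two hydrogens and a terminal methyl group. C2 bears two methyl groups and no hydrogen, and its fourth bond goes to O9. O9 is the inner oxygen of a hydroperoxy group, and the outer oxygen of that group carries the hydrogen. At the saddle point, the reacting atoms C2, C3, C4 and O9 form a ring of four atoms. The product is an isomer of the reactant. Its C4 now bears the hydroxyl and hydroperoxy groups on one carbon, beside its hydrogen, and its C2 is a quaternary carbon bearing the ethyl group and two methyl groups.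

One level throughout, B3LYP-D3(BJ)/def2-SVP, geometries and harmonic frequencies included; 298.15 K, an ideal gas at 1 atm; in this class one molecule passes through the saddle point; each barrier is taken from the minimum at the reactant end of the path. From electronic to Gibbs free energy a barrier adds three changes: zero-point energy, thermal enthalpy, and entropy times minus the temperature. This step's barrier is 78.2 kcal/mol in electronic energy and 73.0 kcal/mol in free energy: a correction of -5.2 kcal/mol. By itself the entropy term is -1.3 kcal/mol: on one molecule's way to the saddle point, translation and nearly all rotation stay as they were. Over 92 counted steps of the class: a median correction of -4.9 kcal/mol, -6.5 kcal/mol to -2.4 kcal/mol for four in five; this step's correction lies inside that range. With only the electronic barrier of a further step in hand: take off 4.9 kcal/mol, keep 2.5 kcal/mol as margin; at least four of five counted steps lay inside. On this step the rule predicts 73.3 kcal/mol, the calculation finds 73.0 kcal/mol, 0.3 kcal/mol away, inside the margin.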